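`C=C[N:5]=[N+:3]=[N-:8].C/[CH:9]=[CH:2]\OC(F)(F)F`

This case concerns two small molecules, and the drawings already say a good deal. In the azide, a vinyl group sits on N5, N3 is the central nitrogen, and N8 is the terminal nitrogen, with no substituent of its own. As drawn, N3 carries a formal positive charge and N8 a formal negative charge. The alkene has two different ends. C9 carries a methyl group and one hydrogen, whereas C2 carries one hydrogen and an oxygen, and that oxygen in turn bears a trifluoromethyl group.

The labelled reaction is `C=C[N:5]=[N+:3]=[N-:8].C/[CH:9]=[CH:2]\OC(F)(F)F>>C=C[N:5]1[N:3]=[N:8][C@@H:9](C)[C@H:2]1OC(F)(F)F`.

The step drawn here, read from left to right, is a 1,3-dipolar cycloaddition of an azide to an alkene.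

The drawing fixes the pairing of the ends. C2, the carbon with the oxygen, forms a new bond to N5, the nitrogen with the vinyl group. C9, the carbon with the methyl group, forms a new bond to N8, the terminal nitrogen. Two bonds form in this way. The product as drawn contains a five-membered ring, whose members in sequence are N5, N3, N8, C9 and C2. N5-N3 drops to a single bond, and C2-C9 drops to a single bond. The vinyl group stays on N5, the methyl group on C9 and the oxygen on C2, and the formal charges of the azide are absent from the drawn product.

The drawings leave the energies and the position of the transition state open. In this discussion, the setting, unless another is named: electronic energy, B3LYP-D3(BJ)/def2-SVP, the gas phase, with a barrier measured from the complex of the two partners. Likewise, bond orders are Wiberg bond orders in the IAO basis.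

The atoms to watch are the two pairs that must join, N5 with C2 and N8 with C9. 27% of the way along the stretch of the path in which the bonds change, the electronic energy at B3LYP-D3(BJ)/def2-SVP in the gas phase lies 18.7 kcal/mol above the complex of the two partners; N5-C2 measures 2.31 Å (bond order 0.17), N8-C9 measures 2.25 Å (0.22).

Where does the transition state lie? The transition state comes at 41% of the stretch of the path in which the bonds change.

How high is the barrier? The calculation finds a barrier that comes to 20.6 kcal/mol in electronic energy above the complex of the two partners at B3LYP-D3(BJ)/def2-SVP in the gas phase. Beside it stands a barrier that comes to 25.9 kcal/mol in electronic energy above the complex of the two partners at ωB97M-V/def2-TZVP//B3LYP-D3(BJ)/def2-SVP in the gas phase.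

How far have the forming bonds come at the transition state? Early or late is judged here by the bond orders: on average the two forming bonds have come 35% of their way at the transition state (early under 40%, late over 60%), which makes it early; the place on the way, in per cent of the stretch, is a second measure. The path runs in one stage.

The same atoms, N5, C2, N8 and C9, are the ones to read once more. 100% of the way along the stretch of the path in which the bonds change, the electronic energy at B3LYP-D3(BJ)/def2-SVP in the gas phase lies 14.3 kcal/mol below the complex of the two partners; N5-C2 measures 1.56 Å (bond order 0.92), N8-C9 measures 1.50 Å (0.97). At 100% of that stretch the path is not yet at its end: the energy there lies 10.4 kcal/mol above the minimum at the product end of the path. The step has a -24.7 kcal/mol reaction energy in electronic energy between the minima at the two ends of the path at B3LYP-D3(BJ)/def2-SVP in the gas phase.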